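`F[C:4](=[CH2:6])/[C:8](Cl)=[CH:7]\[CH3:1]`

Fluorine stands on C4 and chlorine on C8. C1 is a methyl carbon on C7, and C6 is a methylene end on C4. A double bond joins C7 and C8, another joins C4 and C6, and C4 is bonded to C8. The step as drawn is `F[C:4](=[CH2:6])/[C:8](Cl)=[CH:7]\[CH3:1]>>F/[C:4]([CH3:6])=[C:8](\Cl)[CH:7]=[CH2:1]`.

Which bonds must change? H1-C1 breaks and H1-C6 forms. In the drawing, C1-C7 and C8-C4 each rise to a double bond, while C7-C8 and C4-C6 each drop to a single bond.

As drawn, from left to right, this step is a [1,5]-sigmatropic hydrogen shift.

What should one look for from these structures? The forecaster reasoned that the height of the barrier would come from H1 being shared between two carbons, and mistakenly took conjugation to be lost at the transition state, which in such a shift is cyclically conjugated. It reasoned that the halogens should tune the barrier only weakly, since they would stand on internal carbons. It expected the two ends to be electronically similar, so the transition state should lie near the middle of the path. The breaking and forming bonds should change in concert, with neither preceding the other. The forecaster expected a single stage through one transition state, with no intermediate and no hidden second phase.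

Now the path itself, from the reactant end onward, as the calculation draws it. Unless something else is named, an energy here is an electronic energy at B3LYP-D3(BJ)/def2-SVP in the gas phase and a barrier is counted from the minimum at the reactant end of the path. The bond orders are of Wiberg's kind, in the IAO basis.

The atoms to watch are C1, H1 and C6: the point at 26% of the stretch of the path in which the bonds change has an electronic energy at B3LYP-D3(BJ)/def2-SVP in the gas phase of 23.9 kcal/mol above the minimum at the reactant end of the path, with 1.78 Å for H1-C6 (bond order 0.13), 1.14 Å for H1-C1 (0.81).

Where does the transition state lie? The transition state lies at 49% of the stretch of the path in which the bonds change. The blind forecast that the transition state would be central holds: at the transition state the two forming and breaking bonds stand, on average, at 50% of their change in bond order; under 40% counts as early and over 60% as late, so it is central; the per cent of the stretch measures something else, the place on the way.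

How high does the transition state stand? Its height in the calculation is a 38.8 kcal/mol barrier above the minimum at the reactant end of the path, in electronic energy at ωB97M-V/def2-TZVP//B3LYP-D3(BJ)/def2-SVP in the gas phase. Right beside it comes a 34.6 kcal/mol barrier above the minimum at the reactant end of the path, in electronic energy at B3LYP-D3(BJ)/def2-SVP in the gas phase. The blind forecast of 36.0 kcal/mol for the barrier in electronic energy above the minimum at the reactant end of the path at B3LYP-D3(BJ)/def2-SVP in the gas phase lies 1.4 kcal/mol over the calculated value and counts as a hit.

Do the two bonds to H1 change one after the other, or side by side? The blind forecast that the two bonds would change together along the path holds: along the path H1-C1 and H1-C6 change together. H1-C6 has made half of its change by 50% of the stretch of the path in which the bonds change, and H1-C1 has made half of its change by 48% of that stretch.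

On the shape of the path, the blind forecast that the path would run in one stage holds: along the path the bonds change in one stage.

What remains is the far side of the transition state. Then comes H1-C1 again, with H1-C6 beside it: the point at 96% of the stretch of the path in which the bonds change has an electronic energy at B3LYP-D3(BJ)/def2-SVP in the gas phase of 14.8 kcal/mol above the minimum at the reactant end of the path, with 1.11 Å for H1-C6 (bond order 0.89), 2.03 Å for H1-C1 (0.05).

The path goes on beyond the point at 96% of that stretch: the energy there is still 15.1 kcal/mol above the minimum at the product end of the path. The calculation gives a reaction energy that comes to -0.3 kcal/mol between the minima at the two ends of the path, in electronic energy at B3LYP-D3(BJ)/def2-SVP in the gas phase.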